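`[CH:1]#[N+:4][CH2-:9].COc1cccc([C:7]#[CH:2])c1`

Which bonds have to be made and which broken among C1, C2, C7 and C9 in `[CH:1]#[N+:4][CH2-:9].COc1cccc([C:7]#[CH:2])c1>>COc1cccc([C:7]2=[CH:2][CH:1]=[N:4][CH2:9]2)c1`? The step drawn here, read from left to right, is a 1,3-dipolar cycloaddition of a nitrile ylide to an alkyne.

Two bonds form, C1-C2 and C9-C7, and each joins an atom of one molecule to an atom of the other. None of the bonds drawn breaks. C2-C7 is a triple bond in the alkyne and a double bond in the product.

What are the two molecules? The ylide `[CH:1]#[N+:4][CH2-:9]` is a chain of three heavy atoms, C1, N4 and C9. C1 bears one hydrogen and a triple bond to N4, and N4 carries the formal positive charge. C9 is a methylene end, joined to N4 by a single bond, and it carries the formal negative charge. The alkyne `COc1cccc([C:7]#[CH:2])c1` has a terminal triple bond: C2 bears one hydrogen and C7 bears a benzene ring. On that ring a methoxy group stands meta to C7.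

Which end meets which? The new bond C1-C2 joins the CH end of the ylide to the hydrogen-bearing carbon of the alkyne. The new bond C9-C7 joins the methylene end of the ylide to the alkyne carbon that carries the benzene ring.

What is new in the product `COc1cccc([C:7]2=[CH:2][CH:1]=[N:4][CH2:9]2)c1`? It is drawn with no formal charges. Its new ring has five members: C7, C2, C1, N4 and C9. C1 now bears a double bond to N4, and C9 remains a methylene group, now bonded to N4 and C7.

Barriers from the separated molecules, in electronic energy, in the gas phase, on geometries optimised at B3LYP-D3(BJ)/def2-SVP. This step's barrier is 6.1 kcal/mol at B3LYP-D3(BJ)/def2-SVP and 7.7 kcal/mol at B3LYP-D3(BJ)/def2-TZVP: it moves by +1.6 kcal/mol. Among the 50 steps of its class computed alike the median move is +1.6 kcal/mol; between +1.3 kcal/mol and +2.2 kcal/mol lie eight of ten: this step lies inside that span. What to allow for on a next step of this class computed alike: 0.6 kcal/mol around the barrier at B3LYP-D3(BJ)/def2-SVP with the class's median added, as in eight of ten or more of these steps. For this step too the sum came within the allowance: 7.7 kcal/mol, 0.0 kcal/mol from its barrier at B3LYP-D3(BJ)/def2-TZVP; with nothing added the two barriers lie 1.6 kcal/mol apart; this step is itself among the 50 steps counted.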